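`CO[C:2]1=[C:9](OC)[C@H:7](OC(F)(F)F)[C:3]1=O`

The bond that has to break is C3-C7, in the reaction `CO[C:2]1=[C:9](OC)[C@H:7](OC(F)(F)F)[C:3]1=O>>CO[C:2](/[C:9](OC)=[CH:7]\OC(F)(F)F)=[C:3]=O`. It is one of the four bonds of the ring, which is made up of C2, C9, C7 and C3. No bond forms in this step; what else changes is the order of three bonds. C3-C2 rises to a double bond, C9-C7 rises to a double bond, and C2-C9 drops to a single bond.

Read off the drawing, C3 is the carbonyl carbon of the ring, and its oxygen stays on it. C2 and C9 each carry a methoxy group and share the ring's double bond. C7 carries one hydrogen and the trifluoromethoxy group. With C3-C7 broken, the four-membered ring is open, and a chain runs from the oxygen on C3 through C3, C2 and C9 to C7. In the product, C2 carries its methoxy group and is doubly bonded to C3 on one side, while C9, with its methoxy group, is joined to C2 by a single bond. C7 keeps its hydrogen and its trifluoromethoxy group and is doubly bonded to C9. C3 then bears two double bonds, one to C2 and one to its oxygen.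

As drawn, from left to right, this step is an electrocyclic ring opening of a cyclobutenone to a vinylketene.

That leaves what the calculation has to settle. In how many stages does the path run? The path runs in one stage.

Numbers along that path need two definitions. Unless something else is named, an energy here is an electronic energy at B3LYP-D3(BJ)/def2-SVP in the gas phase, and a barrier is counted from the minimum at the reactant end of the path. The charges are IAO charges and the bond orders are of Wiberg's kind, in the IAO basis.

The atoms to look at are C3 and C7, the ends of the bond that has to break. 4% into the stretch of the path in which the bonds change, the electronic energy at B3LYP-D3(BJ)/def2-SVP in the gas phase stands at 16.6 kcal/mol above the minimum at the reactant end of the path; C3-C7 is 1.64 Å long (bond order 0.83).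

Where on this path does the transition state lie? The transition state lies at 58% of the stretch of the path in which the bonds change.

How far have the bond changes come at that point? Judged by how far the bond changes have come, the transition state is late.

How high is the saddle point? The calculation finds a barrier in electronic energy above the minimum at the reactant end of the path at B3LYP-D3(BJ)/def2-SVP in the gas phase that comes to 34.4 kcal/mol. Beside it stands a barrier in electronic energy above the minimum at the reactant end of the path at ωB97M-V/def2-TZVP//B3LYP-D3(BJ)/def2-SVP in the gas phase that comes to 37.9 kcal/mol.

What remains of C3-C7 further along the path? 74% into the stretch of the path in which the bonds change, the electronic energy at B3LYP-D3(BJ)/def2-SVP in the gas phase stands at 32.8 kcal/mol above the minimum at the reactant end of the path; C3-C7 is 2.48 Å long (bond order 0.17). The point at 74% of that stretch is not the path's end: its energy stands 12.5 kcal/mol above the minimum at the product end of the path. The calculation gives a reaction energy of 20.3 kcal/mol in electronic energy between the minima at the two ends of the path at B3LYP-D3(BJ)/def2-SVP in the gas phase.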